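What sits at the reacting atoms can be read off the step as drawn: `C=CC[N+:5](=[CH2:9])[O-:7].COC(=O)O[CH:4]=[CH2:8]>>C=CC[N:5]1[CH2:9][C@@H:4](OC(=O)OC)[CH2:8][O:7]1`.

The step drawn here, read from left to right, is a 1,3-dipolar cycloaddition of a nitrone to an alkene.

What does the nitrone carry? Its nitrogen N5 bears a formal positive charge and three substituents: an allyl group, the oxygen O7, and the methylene carbon C9, joined to N5 by a double bond. O7 has one bond, to N5, and bears the formal negative charge. C9 holds two hydrogens and has no other substituent. The allyl group is attached to N5 through its saturated methylene carbon, and its carbon-carbon double bond lies one atom removed from N5.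

What does the alkene carry? Its two carbons are unlike. C4 holds one hydrogen and an oxygen, and that oxygen belongs to a methyl carbonate group. C8 is a methylene end, with two hydrogens and no other substituent.

Which atoms are joined? Two bonds form: C9-C4, between the methylene end of the nitrone and the carbonate-bearing carbon of the alkene, and O7-C8, between the nitrone oxygen and the methylene end of the alkene. C9-N5 drops to a single bond, and C4-C8 drops to a single bond.

What is new in the product? A five-membered ring of N5, C9, C4, C8 and O7 now stands, with neither formal charge left. N5 bears the allyl group, whose double bond is drawn unchanged. C4 is a stereocentre, drawn with one configuration, and bears the methyl carbonate group.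

The geometries come from B3LYP-D3(BJ)/def2-SVP; the barriers, electronic energies in the gas phase, count from the separated molecules. This step's numbers are for its exo transition state. This step's barrier is 8.4 kcal/mol at B3LYP-D3(BJ)/def2-SVP and 13.4 kcal/mol at ωB97M-V/def2-TZVP: it moves by +5.0 kcal/mol. The 299 steps of its class computed alike show +5.3 kcal/mol in the median for that change, eight of ten between +4.1 kcal/mol and +6.8 kcal/mol: this step lies inside that span. What to allow for on a next step of this class computed alike: 1.5 kcal/mol around the barrier at B3LYP-D3(BJ)/def2-SVP with the class's median added, as in eight of ten or more of these steps. Tried on this step: 13.7 kcal/mol expected, 13.4 kcal/mol found at ωB97M-V/def2-TZVP: off by 0.3 kcal/mol, inside the allowance.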